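In `[H]/[N:7]=[CH:2]/C[C:3](C)([C:8]#C)[OH:9]>>C#[C:8][CH:2](C[C:3](C)=[O:9])[NH2:7]` the bonds to be made are C2-C8 and N7-H9, and the bonds to be broken are C3-C8 and O9-H9. By its class are meant the steps of two public data sets, computed anew, that share its pattern of bonds formed, broken and changed in order between the same elements. The reactant is one open-chain molecule that holds three functional groups: an imine, a tertiary alcohol and a terminal alkyne. At one end of the chain stands the imine: C2 carries one hydrogen and is double-bonded to N7, which also carries one hydrogen. A methylene group joins C2 to C3. C3 bears no hydrogen, and its four neighbours are that methylene group, a methyl group, O9 of the hydroxyl group and C8 of the alkyne. O9 carries H9, the hydroxyl hydrogen. C8 is the inner carbon of the triple bond, and the outer alkyne carbon carries one hydrogen and takes part in none of the bond changes. The alkyne passes from C3 to C2: C3-C8 breaks and C2-C8 forms, and the triple bond stays as drawn. H9 passes from O9 to N7: O9-H9 breaks and N7-H9 forms. The two remaining changes lie between atoms that stay bonded: C3-O9 rises to a double bond, and C2-N7 drops to a single bond. At the saddle point the reacting atoms form a ring of six atoms, C2, C8, C3, O9, H9 and N7, and each link of that ring is one of the six bonds that change. The product is an open-chain ketone with a primary amine: C3 now bears a carbonyl oxygen, O9, and C2 bears the alkyne and an amino group whose nitrogen, N7, holds H9.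

Counted from the minimum at the reactant end of the path: electronic energies, gas phase, geometries from B3LYP-D3(BJ)/def2-SVP throughout. At B3LYP/def2-SVP this step's barrier is 48.2 kcal/mol, at B3LYP-D3(BJ)/def2-SVP 47.6 kcal/mol: a move by -0.6 kcal/mol. Eight of ten of the 31 steps of its class computed alike show a move between -1.4 kcal/mol and +0.1 kcal/mol, with a median of -0.7 kcal/mol: this step lies inside that span. The barrier at B3LYP/def2-SVP with the class's median added came within 0.8 kcal/mol of the barrier at B3LYP-D3(BJ)/def2-SVP in eight of ten or more of these steps: allow for as much on a next step of the class. This step's own sum, 47.5 kcal/mol, misses its barrier at B3LYP-D3(BJ)/def2-SVP by 0.1 kcal/mol: within the allowance; without the median added the miss is 0.6 kcal/mol; this step is one of the 31 steps counted.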